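How much can one group on one alkene carbon do to the barrier of a ring closure?

The oxazol-2-yl member is drawn as `c1ccc([C:2]#[N+:5][S-:4])cc1.c1coc([CH:8]=[CH2:7])n1>>c1ccc([C:2]2=[N:5][S:4][CH2:7][C@H:8]2c2ncco2)cc1`. The methyl member is drawn as `c1ccc([C:2]#[N+:5][S-:4])cc1.C[CH:8]=[CH2:7]>>C[C@H:8]1[C:2](c2ccccc2)=[N:5][S:4][CH2:7]1`. Both start from the same molecule, `[S-:4][N+:5]#[C:2]c1ccccc1`, where C2 is triple-bonded to a positively charged nitrogen, N5, and N5 carries S4 with its negative charge. The alkene brings C7 and C8. Two bonds form, C2-C8 and S4-C7, and the ring closes through C2, N5, S4, C7 and C8.

The one thing varied is the group on C8, and C8 is itself a reacting atom, one end of the new bond C2-C8. A sceptic has to ask two things. Does the group alter the barrier at all? And if so, does any difference show at the transition state in the bond made at C8, or in S4-C7, at the other end of the alkene?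

A barrier means nothing until its terms are fixed, and here unless something else is named, barriers are counted from the separated molecules and given in electronic energy, in the gas phase, at ωB97M-V/def2-TZVP//B3LYP-D3(BJ)/def2-SVP. In the calculation, going from the methyl member to the oxazol-2-yl member lowers the barrier in electronic energy above the separated molecules at ωB97M-V/def2-TZVP//B3LYP-D3(BJ)/def2-SVP in the gas phase by 3.8 kcal/mol, from 10.7 kcal/mol to 6.9 kcal/mol.

That gives the size of the effect, and the transition states still have to be examined. Talk of bonds needs a definition too: by bond order is meant the Wiberg bond order in the IAO basis, at B3LYP-D3(BJ)/def2-SVP. Where do the two saddle points stand on the path? Computed for this pair, the transition state is early in both members.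

Start with C2-C8, the bond made at the atom that carries the group. Does it differ between the members? The two members are about the same in the mean share of their change in bond order that the two forming bonds have made and the share of its change in bond order that C2-C8 has made, all at the transition state.

Then S4-C7 needs its own check, and the optimised structures show that the share of its change in bond order that S4-C7 has made at the transition state of the methyl member, 27%, is smaller than that at the transition state of the oxazol-2-yl member, 37%.

How evenly do the two new bonds grow? On that measure, the synchronicity at the transition state of the methyl member, 0.97, is larger than that at the transition state of the oxazol-2-yl member, 0.88.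

Where does the step end? The calculation finds that the reaction energy in electronic energy between the separate, relaxed molecules of the two sides at ωB97M-V/def2-TZVP//B3LYP-D3(BJ)/def2-SVP in the gas phase for the methyl member, -51.5 kcal/mol, is lower than that for the oxazol-2-yl member, -48.8 kcal/mol.

One question remains: what do the two members show at the level used for their geometries? The computed result is that the barrier in electronic energy above the separated molecules at B3LYP-D3(BJ)/def2-SVP in the gas phase for the oxazol-2-yl member, 2.7 kcal/mol, is lower than that for the methyl member, 6.4 kcal/mol.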